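`C[C:3]1=[C:5](F)[CH2:1][S:4](=O)(=O)[CH2:8]1>>C[C:3]([C:5](F)=[CH2:1])=[CH2:8].O=[S:4]=O`

`C[C:3]1=[C:5](c2cccc([N+](=O)[O-])c2)[CH2:1][S:4](=O)(=O)[CH2:8]1>>C[C:3]([C:5](c1cccc([N+](=O)[O-])c1)=[CH2:1])=[CH2:8].O=[S:4]=O`

Each of the two reactions drawn here, read from left to right, is a cheletropic loss of sulfur dioxide from a 3-sulfolene to a diene.

The one change between the two structures is the group on C5: a fluorine atom in the fluoro member, a 3-nitrophenyl ring in the 3-nitrophenyl member. That ring is joined to C5 through one of its carbons, and its nitro group stands meta to that carbon. Everything else is shared.

Each reactant is a five-membered ring of four carbons and one sulfur. Going round it, S4 carries two oxygens and is bonded to the methylene carbons C1 and C8. C1 is bonded to C5, C8 is bonded to C3, and C3 and C5 share the ring double bond. C3 also carries a methyl group.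

The same bonds change in both members. C1-S4 and C8-S4 break, and no bond forms between atoms that were unbonded in the reactant. C1-C5 rises to a double bond, C3-C8 rises to a double bond, and C5-C3 drops to a single bond.

The changed group stands on an atom that keeps all its neighbours. C5 loses no bond to sulfur, but it is directly bonded to C1, which does.

The products are sulfur dioxide, holding S4, and an open-chain diene. Its four-carbon chain runs C1, C5, C3, C8, with the changed group on C5 and the methyl group on C3.

A gap is called only where it is larger than 1.0 kcal/mol; the barriers are told in electronic energy, all of them at B3LYP-D3(BJ)/def2-SVP; each structure is the one optimised in the gas phase, and the solvent model is laid on it by a single point; for either member a barrier is the height above the reactant at its lowest located minimum.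

In the gas phase, the fluoro member has a barrier of 20.0 kcal/mol and the 3-nitrophenyl member one of 20.3 kcal/mol; with 0.3 kcal/mol between the two, the barriers are too close to call.

The barriers in a conductor-like polarizable continuum model of acetonitrile are 20.9 kcal/mol for the fluoro member and 22.9 kcal/mol for the 3-nitrophenyl member; between the two lies a gap of 2.0 kcal/mol, the fluoro member being the lower.

From the gas phase to the conductor-like model of acetonitrile the fluoro member's barrier moves by +0.9 kcal/mol and the 3-nitrophenyl member's by +2.6 kcal/mol; the gap between the two, counted as the 3-nitrophenyl member's barrier less the fluoro member's, changes from +0.3 kcal/mol to +2.0 kcal/mol, by 1.7 kcal/mol.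

With 397 pairs of 293 reactions of this class counted, a gap moves by 0.7 kcal/mol in the median where a barrier moves by 0.9 kcal/mol (sizes alone), and by 1.5 kcal/mol or less in eight pairs of ten; where the gap is called in the gas phase, in 225 pairs, the order holds in the conductor-like model of acetonitrile in 173, turns in 1 and is too close to call in 51; this pair is one of those counted.

As for a further pair of this class, take the gap in the gas phase as the estimate of the gap in the conductor-like model of acetonitrile, usually to within 1.5 kcal/mol; against a gap's 0.7 kcal/mol, a barrier's own median move is 0.9 kcal/mol: more, but not twice as much; what is counted is how the change of medium carries through a pair, not the error of the continuum model.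

This pair's gap moves by 1.7 kcal/mol, beyond the 1.5 kcal/mol that eight of ten keep; in the gas phase the two are too close to call; in the conductor-like model of acetonitrile the fluoro member has the lower barrier.

How often such an estimate holds was counted on some computed cases of the class; for further cases it may hold less often.

On the same geometries the more reliable ωB97M-V/def2-TZVP gives gas-phase barriers of 33.9 kcal/mol for the fluoro member and 34.7 kcal/mol for the 3-nitrophenyl member.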